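A: Take the ring in `CC(=O)[C:5]1=[CH:8][C@H:1](C)[C:9](=[O:7])[CH2:6]1>>CC(=O)[C:5](/[CH:8]=[CH:1]/C)=[CH2:6].[C-:9]#[O+:7]`: C9 carries the ketone oxygen O7, its neighbour C1 bears a methyl group and one hydrogen, its other neighbour C6 is a methylene, and C5, next to C6, bears the acetyl group.

B: Where is the ring double bond?

A: It joins C5 to C8, and C8 bears one hydrogen. The ring has five atoms as drawn, and C9 is the one carbon in it that is bonded to oxygen.

B: Which of those atoms leave?

A: C9 and O7 leave as carbon monoxide, the second product, `[C-:9]#[O+:7]`. C1-C9 breaks, and C6-C9 breaks in the same step. C9-O7 is drawn double in the ring and triple in the product.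

B: Does any bond form between atoms that start apart?

A: None does. Two bonds break, and the other changes are changes of bond order.

B: What becomes of the four carbons that remain from the ring?

A: They stay joined as an open chain, running C6, C5, C8, C1. C1-C8 rises to a double bond and C5-C6 rises to a double bond, while C8-C5 drops to a single bond.

B: Where do the substituents end up?

A: The acetyl group stays on C5 and the methyl group stays on C1. The product `[CH2:6]=[C:5](/[CH:8]=[CH:1]/C)C(C)=O` is a diene with C6 as its methylene end, and its C1-C8 double bond is drawn trans.

B: How high is the barrier for this loss of carbon monoxide?

A: No structure was relaxed in a solvent: each number there rests on single points at the gas-phase geometries and is set against the gas phase; energies are electronic, at B3LYP-D3(BJ)/def2-SVP, the barrier counted from the minimum at the reactant end of the path; 0.5 kcal/mol or less counts as about the same. The calculation finds a barrier of 49.2 kcal/mol in the gas phase.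

B: For acetonitrile, the conductor-like model raises the barrier by 2.1 kcal/mol; SMD raises it by 3.5 kcal/mol.

A: For toluene, the conductor-like model raises the barrier by 1.2 kcal/mol; SMD raises it by 2.6 kcal/mol.

B: Acetonitrile leaves the barrier 0.9 kcal/mol above where toluene leaves it, both in the conductor-like model.

A: Charges are IAO charges. The labelled atoms are the ring atoms C1, C5, C6, C8 and C9 and the ketone oxygen O7, and the bonds that change at them are C1-C9, C6-C9, C1-C8, C5-C6, C8-C5 and C9-O7.

B: At the transition state the labelled atoms bear 0.39 e less charge, signs aside, than at the reactant end of the path.

A: Of every 100 steps computed alike whose labelled atoms bear over 0.10 e less charge, signs aside, at the transition state, acetonitrile in the conductor-like model lowers the barrier in 31, leaves it about the same in 38 and raises it in 31: this step is one of the 31 with the higher barrier; in SMD acetonitrile raises this step's barrier.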